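`CC(O)(O)[CH2:9][CH2:4][C:5](C)=O`

What happens to C5-H9, which must be made, to C9-H9 and C4-C5, which must be broken, and to C9-C4 in the step `CC(O)(O)[CH2:9][CH2:4][C:5](C)=O>>C[CH:5]=O.CC(O)(O)[CH:9]=[CH2:4]`? The bonds that change in this step: a carbon-hydrogen bond forms, a carbon-carbon bond breaks, a carbon-hydrogen bond breaks and a carbon-carbon single bond becomes a double bond; the members of its class, steps that start from one molecule, drawn from two public data sets and recomputed here, share this pattern. In the steps of one class the same bonds change and the same ones share an atom; the members have at most 10 non-hydrogen atoms. The reactant `C[C:5](=O)[CH2:4][CH2:9]C(C)(O)O` is an open-chain ketone with a six-carbon backbone. Its carbonyl carbon C5 bears a methyl group and the carbonyl oxygen and is bonded to the methylene carbon C4. C4 is bonded in turn to C9, a further methylene carbon, and C9 carries H9 and is attached to a carbon with two hydroxyl groups and a methyl group. C4 stands between C5 and C9, the two carbons that H9 passes between. At the saddle point the reacting atoms C4, C5, C9 and H9 form a ring of four atoms. C9-H9 breaks and C5-H9 forms, and the loss of C4-C5 splits the chain into two molecules. One of them, `C[CH:5]=O`, is acetaldehyde, where C5 now bears the former H9 beside its methyl group and oxygen. The other, `[CH2:4]=[CH:9]C(C)(O)O`, is an alkene: C9-C4 rises to a double bond, with C4 as a methylene end and C9 bearing one hydrogen and the carbon with the two hydroxyl groups. Electronic energies in the gas phase, barriers from the minimum at the reactant end of the path; both levels on geometries from B3LYP-D3(BJ)/def2-SVP. At B3LYP/def2-SVP this step's barrier is 78.1 kcal/mol, at B3LYP-D3(BJ)/def2-SVP 78.3 kcal/mol: a move by +0.2 kcal/mol. The class's own record, 309 steps computed alike: a median move of -0.2 kcal/mol, eight of ten from -0.6 kcal/mol to +0.3 kcal/mol: this step lies inside that span. In the median the class hardly moves, by -0.2 kcal/mol: what matters is the allowance; for a next step of this class computed alike, add the class's median to its barrier at B3LYP/def2-SVP and allow 0.5 kcal/mol either way for the barrier at B3LYP-D3(BJ)/def2-SVP: of the steps counted, eight of ten or more bear that out. If nothing is added, this step's barrier at B3LYP/def2-SVP is 0.2 kcal/mol off the one at B3LYP-D3(BJ)/def2-SVP; adding the median gives 77.9 kcal/mol and leaves 0.4 kcal/mol: within the allowance; here the barrier at B3LYP/def2-SVP taken as it is lies nearer than the sum. This step is itself among the 309 steps counted.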